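`C[Si](C)(C)[C:9]#[N+:3][O-:5].C[C:2]#[C:1]Br>>C[Si](C)(C)[c:9]1[n:3][o:5][c:2](C)[c:1]1Br`

`CC[C:9]#[N+:3][O-:5].C[C:2]#[C:1]Br>>CC[c:9]1[n:3][o:5][c:2](C)[c:1]1Br`

The two reactions drawn here belong to one class: read from left to right, each is a 1,3-dipolar cycloaddition of a nitrile oxide to an alkyne.

The single change between the two structures is the group on C9 of the nitrile oxide: the trimethylsilyl member carries a trimethylsilyl group there, bound through silicon, and the ethyl member carries an ethyl group, bound through carbon. In both members, C9 is triple-bonded to N3, which bears a formal positive charge and is bonded to O5, which bears a formal negative charge. The partner in both members is one and the same alkyne: C1 carries a bromine atom, C2 carries a methyl group, and C1-C2 is the triple bond between them. Two bonds form, C9-C1 and O5-C2, joining each end of the nitrile oxide to an alkyne carbon. No bond is drawn as breaking: the atoms of C9-N3, N3-O5 and C1-C2 stay joined as bonds of the new ring. The changed group stands directly on a reacting atom, C9, which receives the new bond to C1. Each product is an isoxazole, a ring of five atoms in the sequence C9, N3, O5, C2, C1. Bromine stays on C1 and methyl on C2, while C9 keeps the trimethylsilyl group in the trimethylsilyl member's product and the ethyl group in the ethyl member's product.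

Both members' barriers are counted from the separated molecules; electronic energy and the level B3LYP-D3(BJ)/def2-SVP apply to every barrier here; a gap is called only where it is larger than 1.0 kcal/mol; the geometries come from the gas phase for both media. In the gas phase the calculation gives 15.4 kcal/mol for the trimethylsilyl member and 10.5 kcal/mol for the ethyl member, a gap of 4.9 kcal/mol with the ethyl member as the lower. The trimethylsilyl member comes to a barrier of 16.5 kcal/mol in a conductor-like polarizable continuum model of toluene, the ethyl member to one of 12.0 kcal/mol; the ethyl member's is the lower by 4.5 kcal/mol. The change from the gas phase to the conductor-like model of toluene moves the trimethylsilyl member's barrier by +1.1 kcal/mol and the ethyl member's by +1.5 kcal/mol; the ethyl member's barrier less the trimethylsilyl member's makes a gap of -4.9 kcal/mol before the change and of -4.5 kcal/mol after, a move of 0.4 kcal/mol. Taking the counted pairs of the class together, 244 pairs of 171 reactions, a gap moves by 0.2 kcal/mol in the median where a barrier moves by 1.1 kcal/mol (sizes alone), and by 0.5 kcal/mol or less in eight pairs of ten; 130 of the pairs have a gap that is called in the gas phase: in the conductor-like model of toluene the order is kept in 116 of these, turned round in none and too close to call in 14; this pair is one of those counted. Where a further pair of the class comes in, the gap in the conductor-like model of toluene is usually found within 0.5 kcal/mol of the gap in the gas phase; a single barrier is another matter: its median move, 1.1 kcal/mol, is at least twice the gap's, 0.2 kcal/mol; the 0.5 kcal/mol comes from the spread of the gaps' moves and says nothing of the error of the continuum model. The gap of this pair moves by 0.4 kcal/mol, which lies within the 0.5 kcal/mol that covers eight cases of ten; the pair's order holds: the ethyl member has the lower barrier in the gas phase and in the conductor-like model of toluene.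

How often such an estimate holds was counted on some computed cases of the class; for further cases it may hold less often.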